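Two new bonds have to be made in `CC(=O)[C:7](C)=[N+:5]=[N-:3].CC[CH:9]=[S:2]>>CC[C@H:9]1[N:3]=[N:5][C@:7](C)(C(C)=O)[S:2]1`: C7-S2 and N3-C9. In the same step C7-N5 drops to a single bond and S2-C9 drops to a single bond. As drawn, from left to right, this step is a 1,3-dipolar cycloaddition of a diazo compound to a thiocarbonyl group.

Start with what the drawing shows. On the left, C7 carries a methyl group and an acetyl group, and C9 carries an ethyl group and a hydrogen. On the right, S2 is bonded to C7 and N3 is bonded to C9, so C7, N5, N3, C9 and S2 are joined in one ring. Both C7 and C9 are stereocentres in the product as drawn.

When I read a barrier in a paper, I ask which level it belongs to. So two questions are open here. How high is the barrier from the two separate molecules? And how far does that figure differ from one level to the next?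

The geometries come from B3LYP-D3(BJ)/def2-SVP: the saddle point and the minima on both sides were optimised there, and every other level is a single point on those structures. At the saddle point the reacting atoms form a ring of five atoms, and the carbonyl group on C7 is s-cis, with its oxygen on the same side of its bond to C7 as the double bond C7-N5.

Unless something else is named, barriers are counted from the separated molecules and given in electronic energy, in the gas phase, at B3LYP-D3(BJ)/def2-SVP. The calculation gives a barrier of 3.8 kcal/mol above the separated molecules, in electronic energy at B3LYP-D3(BJ)/def2-SVP in the gas phase. For the whole change from left to right, it has a -27.1 kcal/mol reaction energy between the separate, relaxed molecules of the two sides, in electronic energy at B3LYP-D3(BJ)/def2-SVP in the gas phase.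

Now a single point on those same structures yields a barrier of 5.1 kcal/mol above the separated molecules, in electronic energy at M06-2X/6-31G(d)//B3LYP-D3(BJ)/def2-SVP in the gas phase. The whole change comes out as a -34.1 kcal/mol reaction energy between the separate, relaxed molecules of the two sides, in electronic energy at M06-2X/6-31G(d)//B3LYP-D3(BJ)/def2-SVP in the gas phase. Set against B3LYP-D3(BJ)/def2-SVP, M06-2X/6-31G(d)//B3LYP-D3(BJ)/def2-SVP raises the barrier, counted from the separated molecules, by 1.3 kcal/mol; both barriers are in electronic energy in the gas phase.

The last single point on those structures has a barrier of 5.4 kcal/mol above the separated molecules, in electronic energy at M06-2X/6-311+G(d,p)//B3LYP-D3(BJ)/def2-SVP in the gas phase. For the whole change, it has a -32.0 kcal/mol reaction energy between the separate, relaxed molecules of the two sides, in electronic energy at M06-2X/6-311+G(d,p)//B3LYP-D3(BJ)/def2-SVP in the gas phase. Set against B3LYP-D3(BJ)/def2-SVP, M06-2X/6-311+G(d,p)//B3LYP-D3(BJ)/def2-SVP raises the barrier, counted from the separated molecules, by 1.6 kcal/mol; both barriers are in electronic energy in the gas phase.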